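Which bonds get made and broken, label by label, in `CC[C:2](C)=[N+:7]=[N-:4].C[C:1]#[C:9]C=O>>CC[C@:2]1(C)[N:7]=[N:4][C:1](C)=[C:9]1C=O`? As drawn, from left to right, this step is a 1,3-dipolar cycloaddition of a diazo compound to an alkyne.

Two bonds form: C2-C9 and N4-C1. Nothing breaks as drawn. The molecule on the left is the diazo compound. Its carbon, C2, carries a methyl group and an ethyl group and is doubly bonded to N7. N7 is the middle atom of the carbon-nitrogen-nitrogen chain and bears the formal plus charge; N4 is the end atom and bears the formal minus charge. The molecule on the right is an alkyne with different groups at its two carbons: C1 carries a methyl group, and C9 carries an aldehyde group.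

The drawing pairs the ends in one specific way. The diazo carbon C2 bonds to C9, the alkyne carbon with the aldehyde group, and the end nitrogen N4 bonds to C1, the alkyne carbon with the methyl group. C2-N7 drops to a single bond. C9-C1 is a triple bond in the alkyne and a double bond in the product. N7-N4 is drawn as a double bond on both sides of the arrow.

What is new in the product is a five-membered ring, closed by the two new bonds and free of formal charges. C2 is now a ring carbon with four single bonds and a stereo mark in the drawing, and the ring's carbon-carbon double bond bears the methyl group on C1 and the aldehyde group on C9.

Gas phase, electronic energies, barriers from the separated molecules; the geometries come from B3LYP-D3(BJ)/def2-SVP. This step's barrier reads 8.6 kcal/mol at M06-2X/def2-TZVP and 7.1 kcal/mol at ωB97M-V/def2-TZVP, a move by -1.5 kcal/mol. That move has a median of -1.9 kcal/mol in its class (226 steps computed alike) and runs from -2.4 kcal/mol to -1.4 kcal/mol in eight of ten: this step lies inside that span. The barrier at M06-2X/def2-TZVP with the class's median added came within 0.5 kcal/mol of the barrier at ωB97M-V/def2-TZVP in eight of ten or more of these steps: allow for as much on a next step of the class. On this step itself 8.6 kcal/mol with the median added gives 6.7 kcal/mol, 0.4 kcal/mol from the 7.1 kcal/mol at ωB97M-V/def2-TZVP: within that allowance.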